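Start with what you can read off the drawing, the groups on and beside the reacting atoms: `C[C:4]#[N+:5][CH2-:7].NC(=O)[CH:6]=[CH2:1]>>C[C:4]1=[N:5][CH2:7][C@@H:6](C(N)=O)[CH2:1]1`. The step drawn here, read from left to right, is a 1,3-dipolar cycloaddition of a nitrile ylide to an alkene.

What sits on each reacting atom? Take the left-hand molecule, the nitrile ylide `C[C:4]#[N+:5][CH2-:7]`. C4 carries a methyl group and stands in a triple bond to N5. N5 carries the formal positive charge and is joined to C7. C7 is a methylene end with two hydrogens and the formal negative charge. The chain C4, N5, C7 therefore has a carbon at each end, and those two carbons are the ones that take up new partners.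

Now the right-hand molecule, the alkene `NC(=O)[CH:6]=[CH2:1]`. What does it bring? Its double bond runs between C1 and C6. C1 is a methylene end with two hydrogens. C6 has one hydrogen and carries the primary amide group, with the carbonyl carbon of that group bonded directly to C6.

Which bonds change? Two bonds form. C4-C1 forms between the methyl-bearing end of the ylide and the methylene end of the alkene, and C7-C6 forms between the methylene end of the ylide and the amide-bearing carbon of the alkene. C1-C6 drops to a single bond.

What is new in the product, `C[C:4]1=[N:5][CH2:7][C@@H:6](C(N)=O)[CH2:1]1`? It is a five-membered ring, closed by those two new bonds. C4 now bears its methyl group and a double bond to N5, the formal charges are gone, and C6 has become a stereocentre holding the amide group and one hydrogen.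

Gas phase, electronic energies, barriers from the complex of the two partners; the geometries come from B3LYP-D3(BJ)/def2-SVP. At B3LYP-D3(BJ)/def2-SVP the saddle point lies 3.3 kcal/mol below the separated molecules and above the complex to which they first bind, 5.4 kcal/mol below them: the barriers here count from that complex. One caution: in a basis of this size each partner borrows the other's basis functions once the two are close, which lowers the complex and the transition state by a few kcal/mol against the separated molecules (basis-set superposition). From B3LYP-D3(BJ)/def2-SVP to ωB97M-V/def2-TZVP this step's barrier goes from 2.1 kcal/mol to 3.0 kcal/mol: by +0.9 kcal/mol. Its class, 193 steps computed alike, has a median of +1.3 kcal/mol for that change, with eight of ten from +0.5 kcal/mol to +1.9 kcal/mol: this step lies inside that span. For a next step of this class computed alike: add the class's median to the barrier at B3LYP-D3(BJ)/def2-SVP and allow for 0.8 kcal/mol: in eight of ten or more of these steps the sum lay that near the barrier at ωB97M-V/def2-TZVP. This step's own sum, 3.4 kcal/mol, misses its barrier at ωB97M-V/def2-TZVP by 0.4 kcal/mol: within the allowance; without the median added the miss is 0.9 kcal/mol; this step is one of the 193 steps counted.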